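`C/C=[CH:10]\[NH:8][C:13](=O)[OH:2]` is the starting structure of the first reaction, and `C[C:1](C)([N:4]=[CH2:9])[CH2:6]O` is the starting structure of the second reaction. Both are open chains: neither drawing shows a ring, and each has seven atoms other than hydrogen. The first molecule is a carbamic acid with an alkenyl group on its nitrogen. A methyl group sits on one carbon of a carbon-carbon double bond, and the other carbon of that double bond is C10. C10 is bonded to N8, which carries one hydrogen and is bonded in turn to C13. C13 is the carbonyl carbon: it bears a doubly bonded oxygen without a label and the hydroxyl oxygen O2, which carries one hydrogen. The second molecule is an imine with a hydroxyl group at the other end of its chain. C9 is a methylene end: it carries H9 and a second hydrogen and is doubly bonded to N4. N4 is bonded to C1, a carbon with no hydrogen whose other three neighbours are two methyl groups and C6. C6 is a methylene group that bears the hydroxyl group.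

In the first reaction one bond forms and two break. C10-O2 forms: the hydroxyl oxygen, with its hydrogen on it, becomes attached to C10. N8-C10 breaks, which parts the alkenyl carbon from the nitrogen, and C13-O2 breaks, which parts the hydroxyl oxygen from the carbonyl carbon. N8-C13 rises to a double bond. In the calculation the reacting atoms C10, N8, C13 and O2 form a ring of four atoms at the transition state. The right-hand side has two molecules, `C/C=[CH:10]\[OH:2]` and `O=[C:13]=[NH:8]`. The first is an enol: the methyl group and the carbon-carbon double bond are there unchanged, and C10 bears O2 where it bore N8. The second is isocyanic acid: C13 is doubly bonded to N8 and to the unlabelled oxygen it had from the start, and N8 keeps its hydrogen. The seven atoms other than hydrogen have become a group of four and a group of three. Every hydrogen stays on the atom that carried it, and bonds to hydrogen number seven on the left, and six and one on the right. New at the end are a hydroxyl group on a carbon-carbon double bond and a chain of two consecutive double bonds through C13.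

In the second reaction, too, one bond forms and two break. C6-H9 forms: H9 arrives on the methylene carbon that bears the hydroxyl group. C9-H9 breaks at the other end of the chain, and C1-C6 breaks, which parts C6 and its hydroxyl group from C1. C1-N4 rises to a double bond. The right-hand side again has two molecules, `C[C:1](C)=[N+:4]=[CH-:9]` and `O[CH3:6]`. The first is a chain of three atoms, C1, N4 and C9, joined by two double bonds. C1 bears the two methyl groups, N4 carries a formal positive charge, and C9, with one hydrogen left, carries a formal negative charge. The second is methanol: C6 bears three hydrogens, the former H9 among them, and the hydroxyl group it had from the start. The seven atoms other than hydrogen have become a group of five and a group of two. Bonds to hydrogen number eleven on the left, and seven and four on the right. New at the end are two formal charges on neighbouring atoms and a third hydrogen on C6.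

The two drawings share a count: one molecule on the left, two on the right, one bond that forms, two that break, and one bond that rises to a double bond. They part in the atoms involved. The first reaction forms a carbon-oxygen bond and breaks a carbon-nitrogen and a carbon-oxygen bond. The second reaction forms a carbon-hydrogen bond and breaks a carbon-hydrogen and a carbon-carbon bond. The atom that travels in the first reaction is O2. The atom that travels in the second reaction is H9. The first reaction's products are drawn with no formal charge, and one of the second reaction's products is drawn with two. The molecules differ in much else too: the first has four carbons and two oxygens, the second five carbons and one oxygen. Counted by the changing bonds, one or more of the bonds that form or break in the second reaction end at a hydrogen atom, in the first reaction none does; both start from one molecule and end as more than one; the two are paired because their electronic barriers lie within 5.0 kcal/mol, their heavy atoms within three, they share no molecule and are not of one class.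

Each barrier is counted from the minimum at the reactant end of the path; all stand at ωB97M-V/def2-TZVP on geometries from B3LYP-D3(BJ)/def2-SVP in the gas phase. Zero-point and thermal terms come from a frequency calculation at B3LYP-D3(BJ)/def2-SVP, at 298.15 K. For the first reaction, in kcal/mol: 84.8 in electronic energy, 81.2 with zero-point energy, 81.4 as an enthalpy, 81.0 as a free energy (harmonic, 1 atm), 81.1 as a free energy (low modes after Grimme, 1 M). The second reaction's barrier in kcal/mol: electronic energy 86.6; with zero-point energy 80.9; enthalpy 81.4; free energy (harmonic, 1 atm) 79.8; free energy (low modes after Grimme, 1 M) 79.9.

Both left-hand sides show one neutral molecule. From 1 atm to 1 M neither free-energy barrier moves: in each reaction one species becomes one saddle point. The low modes' treatment after Grimme moves the first reaction's barrier by +0.1 and the second's by +0.1 kcal/mol in the last step, apart from the standard state.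

The second reaction's barrier is the higher by 1.8 kcal/mol in electronic energy and the lower by 1.2 kcal/mol in free energy (low modes after Grimme, 1 M): the two have changed places. Step by step, the first reaction's barrier less the second's changes by +2.1 with zero-point energy, by -0.3 on the way to enthalpy, by +1.2 on the way to free energy and by 0.0 kcal/mol in the last step: together +3.0 kcal/mol, from -1.8 kcal/mol in electronic energy to +1.2 kcal/mol in free energy (low modes after Grimme, 1 M); a plus raises the first reaction's barrier against the second's. No other step moves the gap as far as zero-point energy does; in 81 of every 100 pairs of this kind (a hydrogen at the changing bonds in one reaction alone; both from one molecule to more than one) drawn as this one is, computed alike, in which one step leads at all, the same step leads. Adding zero-point energy moves the second reaction's barrier by -5.7 and the first reaction's by -3.6 kcal/mol: the second reaction's step is the lower by 2.1 kcal/mol.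

In the second reaction as drawn, C9-H9 sits at the methylene end of the chain, on the carbon doubly bonded to N4. The first reaction has seven modes above 2,500 cm-1 in the reactant and seven at the saddle point; the second has eleven and ten; in both the first count equals the number of bonds to hydrogen atoms; the second reaction has one such mode fewer at its saddle point and one bond to hydrogen that breaks, C9-H9; the first reaction has none fewer and none that breaks. The starting molecule of the first reaction carries its hydrogens on the methyl group, the two alkenyl carbons, N8 and O2. In the second reaction's starting molecule they sit on the two methyl groups, C9, C6 and the hydroxyl oxygen. With the hydrogens placed on the drawings, of the two zero-point steps the modes above 2,500 cm-1 give -0.1 in the first reaction and -4.7 kcal/mol in the second, 4.6 kcal/mol apart, the lower in the second reaction; all other modes together give -3.5 in the first and -1.0 kcal/mol in the second. Within the pair at hand, where H9 passes from C9 to C6 in the second reaction, as in 82 of 100 pairs of this kind, the reaction with a hydrogen among the atoms whose bonds form or break has the lower zero-point step; this share is counted over all pairs of the kind, and asks only which zero-point step is the lower. In the second reaction one stretch of a bond to hydrogen, a mode above 2,500 cm-1, is there in the reactant and not at the saddle point: that of the bond that breaks; its zero-point energy comes off the barrier; all other modes together take back 2.5 kcal/mol of the 4.6 kcal/mol that the modes above 2,500 cm-1 put between the two zero-point steps.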